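Frontier orbital energies open the analysis of the two molecules in this step: partner A is `[N-:9]=[N+:6]=[N:1]c1c(F)c(F)c(F)c(F)c1F`, which bears N1, N6 and N9, and partner B is `O=C1[CH:7]=[CH:3]C(=O)N1`, which bears C3 and C7. Partner A has the HOMO of partner A at -7.0 eV at B3LYP-D3(BJ)/def2-SVP and the LUMO of partner A at -1.8 eV at B3LYP-D3(BJ)/def2-SVP. Partner B has the HOMO of partner B at -7.6 eV at B3LYP-D3(BJ)/def2-SVP and the LUMO of partner B at -2.9 eV at B3LYP-D3(BJ)/def2-SVP. Which pairing of an occupied with an empty orbital lies closer? Here the gap from the HOMO of partner A to the LUMO of partner B at B3LYP-D3(BJ)/def2-SVP, 4.1 eV, is smaller than the gap from the HOMO of partner B to the LUMO of partner A at B3LYP-D3(BJ)/def2-SVP, 5.9 eV.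

The step as drawn is `Fc1c(F)c(F)c([N:1]=[N+:6]=[N-:9])c(F)c1F.O=C1NC(=O)[CH:3]=[CH:7]1>>O=C1NC(=O)[C@@H:3]2[N:9]=[N:6][N:1](c3c(F)c(F)c(F)c(F)c3F)[C@H:7]12`. As drawn, from left to right, this step is a 1,3-dipolar cycloaddition of an azide to an alkene. Reading the drawing, two bonds have to form, N1-C7 and N9-C3, and the product carries a new ring of five atoms. In that drawing, C7-C3 drops to a single bond and N1-N6 drops to a single bond. N1 carries the aromatic ring with five fluorine atoms, N9 is the terminal nitrogen of the chain, and N6 stands between them. C3 and C7 each sit next to a carbonyl group.

Several questions are open. Does the path pass through an intermediate? How long are the new bonds at the transition state, and how far has each come? How much charge passes between the partners? How high is the barrier, and where does the step end?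

The path runs in one stage, and along the path N9-C3 and N1-C7 change together. The saddle point, a ring of five reacting atoms, has a single imaginary frequency of 370i cm-1. Its geometry shows lengths of 2.08 Å for N1-C7 and 2.12 Å for N9-C3 at the transition state. The product end of the path has an N1-C7 distance of 1.47 Å at the product end of the path and an N9-C3 distance of 1.49 Å.

To gauge how far each bond has changed, note that the charges are IAO charges and the bond orders are of Wiberg's kind, in the IAO basis, at B3LYP-D3(BJ)/def2-SVP. The saddle point has N1-C7 with a bond order of 0.35 at the transition state and N9-C3 with a bond order of 0.37. Among the bonds already present in the reactants, it has N1-N6 with a bond order of 1.36, C7-C3 with a bond order of 1.45 and N9-N6 with a bond order of 2.12. In terms of overall progress, on average the two forming bonds stand at 37% of their change in bond order, and this is an early transition state. As for the electrons, partner A has given up 0.03 e of charge at the transition state, and partner B has taken up 0.03 e of charge at the transition state.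

The energies remain. For these, unless the sentence names something else, read every energy as free energy (harmonic, 1 atm) at ωB97M-V/def2-TZVP on geometries from B3LYP-D3(BJ)/def2-SVP in the gas phase and every barrier as measured from the separated molecules. The climb to the saddle point comes out as a 27.3 kcal/mol barrier in free energy (harmonic, 1 atm) above the separated molecules at ωB97M-V/def2-TZVP//B3LYP-D3(BJ)/def2-SVP in the gas phase. The step ends with a -12.0 kcal/mol reaction energy in free energy (harmonic, 1 atm) between the separate, relaxed molecules of the two sides at ωB97M-V/def2-TZVP//B3LYP-D3(BJ)/def2-SVP in the gas phase.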